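`[CH:5]#[N+:6][S-:2].COC[C:1](c1ncco1)=[O:9]`

Take the bonds that have to be made, C5-O9 and S2-C1, and find them in the reaction as drawn: `[CH:5]#[N+:6][S-:2].COC[C:1](c1ncco1)=[O:9]>>COC[C@:1]1(c2ncco2)[S:2][N:6]=[CH:5][O:9]1`. The step drawn here, read from left to right, is a 1,3-dipolar cycloaddition of a nitrile sulfide to a carbonyl group.

What are you looking at on the left? In the nitrile sulfide, C5 carries one hydrogen and a triple bond to N6; N6 carries the positive formal charge, and S2, bonded to N6, carries the negative one. The other molecule is a ketone: C1 is double-bonded to O9 and bears a methoxymethyl group and an oxazole ring, joined through the ring carbon between that ring's nitrogen and oxygen. Which end goes to which? S2 bonds to the carbonyl carbon C1, and C5 bonds to the carbonyl oxygen O9. O9-C1 drops to a single bond. C5-N6, drawn triple on the left, is drawn double on the right. What do you get? A ring of five atoms, in the order C1, S2, N6, C5, O9, with no formal charge on any atom. And C1? It carries four different groups, S2, O9, the methoxymethyl group and the oxazole ring, and it is drawn as a stereocentre of one specified configuration.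

One level serves throughout, B3LYP-D3(BJ)/def2-SVP, and the energies are electronic; a solvent model enters by single points alone, on the geometries optimised in the gas phase; every barrier is taken from the separated molecules. In the gas phase this step's barrier is 2.9 kcal/mol; in a conductor-like polarizable continuum model of acetonitrile it is 7.6 kcal/mol; the shift with the change of medium is +4.7 kcal/mol. With 49 steps of this class counted, the median shift of the barrier is +3.8 kcal/mol; eight of ten lie between +2.1 kcal/mol and +5.4 kcal/mol; this step belongs to those counted and lies within that span. With a further step of the class in view, its barrier in the gas phase plus 3.8 kcal/mol stands for the one in the conductor-like model of acetonitrile, in most cases within 1.7 kcal/mol, the farthest that the span runs from its median; the margin is on the shift alone, not on how true the continuum model is. Carried out on this step, the rule gives 2.9 kcal/mol plus 3.8 kcal/mol, that is 6.7 kcal/mol; the calculation in the conductor-like model of acetonitrile gives 7.6 kcal/mol; the gap, 0.9 kcal/mol, lies inside the margin; with nothing added the gap would be 4.7 kcal/mol.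

How often such an estimate holds was counted on some computed cases of the class; for further cases it may hold less often.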